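Let us take this case from the drawings alone, and you keep the labels in view as we go. The two reactants are `COC(=O)[C:5](C#N)=[N+:4]=[N-:3]` and `CC[C:1]#[CH:7]`. Look at what sits on the reacting atoms. C5 carries a methyl ester group and a cyano group, and it is doubly bonded to N4, which bears the formal positive charge. N3, at the end of the chain, bears the formal negative charge. In the alkyne, C1 carries an ethyl group, while C7 carries only a hydrogen.

Now the product, `CC[C:1]1=[CH:7][C@@:5](C#N)(C(=O)OC)[N:4]=[N:3]1`. What has to happen to get there? C5-C7 forms and N3-C1 forms, and that gives a ring of five atoms as drawn: C1, C7, C5, N4, N3. In the drawing C5-N4 drops to a single bond, and the triple bond C7-C1 is drawn as a double bond in the ring. C5 ends up with four different neighbours: the cyano group, the ester group, C7 and N4.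

That leaves you with the open questions. How high is the barrier? Where on the path does the transition state lie? Do the two new bonds change in one stage or in several? And where does each new bond pass the midpoint of its own change?

Two conventions, and then we walk. For the energies, the level is B3LYP-D3(BJ)/def2-SVP in the gas phase and the energies are given in electronic energy, unless something else is named; a barrier is counted from the complex of the two partners. For the bonds, bond orders are Wiberg bond orders in the IAO basis.

Start at the reactant end and look at the two gaps that have to close, the one between C5 and C7 and the one between N3 and C1. The calculation finds that at 1% of the stretch of the path in which the bonds change the electronic energy at B3LYP-D3(BJ)/def2-SVP in the gas phase is 13.5 kcal/mol above the complex of the two partners, with C5-C7 at 2.58 Å (bond order 0.05), N3-C1 at 2.52 Å (0.06).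

Where is the top of the path? The reacting atoms form a ring of five atoms there, with the ester carbonyl group in the s-trans arrangement relative to C5-N4, and the transition state lies at 35% of the stretch of the path in which the bonds change. You can also ask how far the bonds have come at that place: judged by how far the bond changes have come, the transition state is early. How high is it? The path's own summit is a 22.8 kcal/mol barrier in electronic energy above the complex of the two partners at B3LYP-D3(BJ)/def2-SVP in the gas phase. On the same geometry the second method yields a 25.3 kcal/mol barrier in electronic energy above the complex of the two partners at ωB97M-V/def2-TZVP//B3LYP-D3(BJ)/def2-SVP in the gas phase.

Next, the shape of the bond changes. Is there a pause anywhere between them? In the computed path, along the path the bonds change in one stage. As for the midpoint of each new bond, C5-C7 reaches half of its change at 50% of the stretch of the path in which the bonds change, and N3-C1 reaches half of its change at 51% of that stretch.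

Now go to the product end. Look once again at the same two contacts, which are now ring bonds, and at the energy that goes with them: at 96% of the stretch of the path in which the bonds change the electronic energy at B3LYP-D3(BJ)/def2-SVP in the gas phase is 21.7 kcal/mol below the complex of the two partners, with C5-C7 at 1.59 Å (bond order 0.94), N3-C1 at 1.56 Å (0.96).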